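`C[C:9]#[N+:8][O-:4].O=C1C=C(F)C(=O)[CH:2]=[CH:7]1`

At the saddle point the reacting atoms C9, N8, O4, C7 and C2 form a ring of five atoms, and every bond that changes lies within it. The step joins `C[C:9]#[N+:8][O-:4]` to `O=C1C=C(F)C(=O)[CH:2]=[CH:7]1` and gives `C[C:9]1=[N:8][O:4][C@@H:7]2C(=O)C=C(F)C(=O)[C@H:2]12`. In the drawn reactants C9 carries a methyl group and a triple bond to N8, which bears a formal positive charge; O4 bears the formal negative charge. C2 and C7 are the two hydrogen-bearing carbons of one ring double bond of the second molecule, each next to a carbonyl carbon; the other ring double bond carries the fluorine and takes no part. Two bonds form: C9-C2 is a new bond, and O4-C7 is a new bond. C9-N8 drops to a double bond, and C2-C7 drops to a single bond. The product therefore holds a new five-membered ring fused to the six-membered ring along the bond between the two carbons that have become stereocentres.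

The drawn structures give the connectivity and nothing about the energy. How high is the barrier of this step, and how much does the answer depend on the level at which the energy is evaluated? For the convention, the level is B3LYP-D3(BJ)/def2-SVP in the gas phase and the energies are given in electronic energy, unless something else is named; a barrier is counted from the separated molecules. The geometries were found at B3LYP-D3(BJ)/def2-SVP, and the calculation there gives a 3.3 kcal/mol barrier in electronic energy above the separated molecules at B3LYP-D3(BJ)/def2-SVP in the gas phase.

The same structures are then evaluated again, one name after another. The first of them yields an 11.2 kcal/mol barrier in electronic energy above the separated molecules at B3LYP/def2-SVP//B3LYP-D3(BJ)/def2-SVP in the gas phase. Next comes a 2.1 kcal/mol barrier in electronic energy above the separated molecules at B3LYP-D3(BJ)/6-31G(d)//B3LYP-D3(BJ)/def2-SVP in the gas phase. The third evaluation returns a 6.6 kcal/mol barrier in electronic energy above the separated molecules at B3LYP-D3(BJ)/def2-TZVP//B3LYP-D3(BJ)/def2-SVP in the gas phase. Two further evaluations follow, one with a 7.0 kcal/mol barrier in electronic energy above the separated molecules at M06-2X/6-31G(d)//B3LYP-D3(BJ)/def2-SVP in the gas phase, the other with an 8.5 kcal/mol barrier in electronic energy above the separated molecules at M06-2X/6-311+G(d,p)//B3LYP-D3(BJ)/def2-SVP in the gas phase.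

The shifts against the level of the geometries are taken in the same order. Going from B3LYP-D3(BJ)/def2-SVP to B3LYP/def2-SVP//B3LYP-D3(BJ)/def2-SVP, in electronic energy in the gas phase, raises the barrier, counted from the separated molecules, by 7.9 kcal/mol. Going from B3LYP-D3(BJ)/def2-SVP to B3LYP-D3(BJ)/6-31G(d)//B3LYP-D3(BJ)/def2-SVP, in electronic energy in the gas phase, lowers the barrier, counted from the separated molecules, by 1.2 kcal/mol. Going from B3LYP-D3(BJ)/def2-SVP to B3LYP-D3(BJ)/def2-TZVP//B3LYP-D3(BJ)/def2-SVP, in electronic energy in the gas phase, raises the barrier, counted from the separated molecules, by 3.2 kcal/mol. Going from B3LYP-D3(BJ)/def2-SVP to M06-2X/6-31G(d)//B3LYP-D3(BJ)/def2-SVP, in electronic energy in the gas phase, raises the barrier, counted from the separated molecules, by 3.7 kcal/mol. Going from B3LYP-D3(BJ)/def2-SVP to M06-2X/6-311+G(d,p)//B3LYP-D3(BJ)/def2-SVP, in electronic energy in the gas phase, raises the barrier, counted from the separated molecules, by 5.2 kcal/mol.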